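`[CH:3]#[N+:9][S-:2].C[C:8](C)=[CH:5]c1c(F)c(F)c(F)c(F)c1F`

Let us put the two alkenes side by side on the board and read what is drawn. Each has two methyl groups on C8 and one hydrogen and one further group on C5. In `C[C:8](C)=[CH:5]c1c(F)c(F)c(F)c(F)c1F` that group on C5 is pentafluorophenyl, and in `C[C:8](C)=[CH:5]C(=O)N(C)C` it is dimethylcarbamoyl. The other molecule is the same three-atom partner in both, `[CH:3]#[N+:9][S-:2]`. Now we mark what has to happen. S2-C5 forms and C3-C8 forms. C8-C5 drops to a single bond, and C3-N9 ends as the double bond of the ring. We get `CC1(C)C=NS[C@@H]1c1c(F)c(F)c(F)c(F)c1F` from the first pair and `CN(C)C(=O)[C@@H]1SN=CC1(C)C` from the second. The changed group therefore stands directly on a reacting atom, the carbon that takes the sulfur.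

What would one expect from these structures alone? The forecaster reasoned that the barrier would hang on how well the alkene would accept electron density and how well the group on C5 would support the character developing there. One would expect the dimethylcarbamoyl group to pull on the alkene through its carbonyl. The forecaster argued that the nitrogen lone pair would blunt that pull. The forecaster expected the pentafluorophenyl ring to spread the developing character over six carbons. The forecaster thought that the five fluorines would make the ring strongly electron-poor. The forecaster concluded that the pentafluorophenyl member would have the lower barrier, and it guessed the size of the gap as well.

Now the energies. The level is ωB97M-V/def2-TZVP//B3LYP-D3(BJ)/def2-SVP in the gas phase and the energies are given in electronic energy, unless something else is named; a barrier is counted from the separated molecules. The blind forecast that the pentafluorophenyl member would have the lower barrier does not hold: the barrier in electronic energy above the separated molecules at ωB97M-V/def2-TZVP//B3LYP-D3(BJ)/def2-SVP in the gas phase for the dimethylcarbamoyl member, 10.2 kcal/mol, is lower than that for the pentafluorophenyl member, 11.8 kcal/mol. As for the size of the gap, the blind forecast of 1.5 kcal/mol for the gap by which the pentafluorophenyl member would lie below the other, both barriers taken in electronic energy above the separated molecules at ωB97M-V/def2-TZVP//B3LYP-D3(BJ)/def2-SVP in the gas phase, came out 3.1 kcal/mol too large. Going from one group on C5 to the other, the barrier in electronic energy above the separated molecules at ωB97M-V/def2-TZVP//B3LYP-D3(BJ)/def2-SVP in the gas phase of the dimethylcarbamoyl member lies 1.6 kcal/mol below that of the pentafluorophenyl member.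

What do the two transition states look like? By bond order is meant the Wiberg bond order in the IAO basis, by charge the IAO charge, at B3LYP-D3(BJ)/def2-SVP. The transition state is early in both members. The changed group sits on C5. The atom to ask about next is C5. The charge on C5 at the transition state of the pentafluorophenyl member, -0.15 e, is more positive than that at the transition state of the dimethylcarbamoyl member, -0.19 e. We move across the alkene to the carbon with the two methyl groups. There the pentafluorophenyl member shows C8 with a charge of 0.03 e at the transition state of the pentafluorophenyl member, and the dimethylcarbamoyl member shows C8 with a charge of 0.05 e at the transition state of the dimethylcarbamoyl member.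

Next on the board come the forming bonds C3-C8 and S2-C5, and the dipole atoms C3 and S2. The two members are about the same in the mean share of their change in bond order that the two forming bonds have made, the charge on C3, the charge on S2 and the synchronicity, all at the transition state.

Where does the step end? We follow each pair down to its ring. The reaction energy in electronic energy between the separate, relaxed molecules of the two sides at ωB97M-V/def2-TZVP//B3LYP-D3(BJ)/def2-SVP in the gas phase for the pentafluorophenyl member, -49.0 kcal/mol, and that for the dimethylcarbamoyl member, -49.3 kcal/mol, are about the same.

Last, we take the barriers once more, from the level of the geometries. The barrier in electronic energy above the separated molecules at B3LYP-D3(BJ)/def2-SVP in the gas phase for the pentafluorophenyl member, 5.6 kcal/mol, and that for the dimethylcarbamoyl member, 4.6 kcal/mol, are about the same.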